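On seeing `O=C(O)C/N=[CH:1]\[C:2](=[O:5])[NH2:6]` beside `O=C(O)C/N=[CH:1]\[O:5][C-:2]=[NH2+:6]`, the forecaster thought of a shift of one carbon between two neighbouring atoms. As drawn, C1 is the imine carbon and is bonded to the amide carbon C2, which carries O5 and N6. In the product C1 is bonded to O5, and C2 keeps only O5 and N6 as neighbours. C2-C1 breaks and C1-O5 forms. The imine nitrogen and its carboxymethyl group stay attached to C1 on both sides of the arrow.

How high would the climb be? The forecaster reasoned that the product gives up a carbon-carbon bond and the carbonyl group for a divalent carbon, which it mistakenly took to be supported only by its amino neighbour, though a lone pair on O5 also lends support. It reasoned that an imine carbon should be a poor migrating group, since it has no lone pair to help the bridging, but that conclusion is probably mistaken, because the imine π system can help instead. The forecaster judged that the distant carboxymethyl group would neither help nor hinder. A very high barrier was expected.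

Where along the path would the saddle point lie? The forecaster argued that a step so costly in energy should have a transition state that looks like the product. It pictured a tight triangle in which C1 would sit roughly equally distant from C2 and O5. The new bond to oxygen was expected to be stretched beyond an ordinary single bond, and the old bond to carbon was expected to be stretched as well.

The geometry comes before the energy. Three of the four labelled atoms, C1, C2 and O5, make up the ring at the saddle point, and N6 stands outside it. For the bond being made, the optimised structure has C1-O5 measuring 1.56 Å at the transition state, set against C1-O5 measuring 1.36 Å at the product end of the path. On this distance, the blind forecast of 1.78 Å for C1-O5 at the transition state is 0.22 Å longer than the calculated value.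

What of the bond being given up? The path starts with C2-C1 measuring 1.51 Å at the reactant end of the path, and the calculation finds C2-C1 measuring 1.72 Å at the transition state. The forecast of 1.82 Å for C2-C1 is 0.10 Å longer than the calculated value and counts as a hit.

How much does it cost to reach this triangle? A word on conventions belongs here: what follows is electronic energy at ωB97M-V/def2-TZVP on geometries from B3LYP-D3(BJ)/def2-SVP in the gas phase wherever nothing else is named, with each barrier counted from the minimum at the reactant end of the path. The two ends of the path are separated by a 35.7 kcal/mol reaction energy in electronic energy between the minima at the two ends of the path at ωB97M-V/def2-TZVP//B3LYP-D3(BJ)/def2-SVP in the gas phase. The climb to the saddle point comes out as a barrier of 64.5 kcal/mol in electronic energy above the minimum at the reactant end of the path at ωB97M-V/def2-TZVP//B3LYP-D3(BJ)/def2-SVP in the gas phase. As to that height, the blind forecast of 65.0 kcal/mol for the barrier in electronic energy above the minimum at the reactant end of the path at ωB97M-V/def2-TZVP//B3LYP-D3(BJ)/def2-SVP in the gas phase lies 0.5 kcal/mol over the calculated value and counts as a hit.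

How far have the bonds changed at the top? For the terms used, bond orders are Wiberg bond orders in the IAO basis and charges are IAO charges, at B3LYP-D3(BJ)/def2-SVP. In the computed structure, C1-O5 has covered 59% of the way to its product bond order at the transition state, and C2-C1 has covered 41% of the way to its product bond order. The two bonds at C2 that only change their order appear as C2-N6 with a bond order of 1.46 and C2-O5 with a bond order of 1.34. Across the pair that forms and breaks, the two forming and breaking bonds have made 50% of their change in bond order on average. Concerning the place of the saddle point on the path, the blind forecast that the transition state would be late does not hold: the saddle point is central.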